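`C[S@@+]([O-])c1sc(Cl)c2c1[C:4](=[O:5])CCC2.[IrH+:7]<-1<-2<-3<-45(<-[cH]6[cH]1[cH]4[cH-]3[cH]26)<-[NH:1](CC[O:6]5)C`

The organic partner is a ketone on a thiophene ring: the carbonyl carbon C4 is bonded to a ring carbon next to the one carrying the methyl sulfoxide, and chlorine sits on the other carbon beside the ring sulfur, while a carbocycle fused to the thiophene contains C4. It meets an iridium complex: `C[S@@+]([O-])c1sc(Cl)c2c1[C:4](=[O:5])CCC2.[IrH+:7]<-1<-2<-3<-45(<-[cH]6[cH]1[cH]4[cH-]3[cH]26)<-[NH:1](CC[O:6]5)C>>C[S@@+]([O-])c1sc(Cl)c2c1[C@H:4]([OH:5])CCC2.[Ir+:7]<-1<-2<-3<-45(<-[cH]6[cH]4[cH-]1[cH]3[cH]26)[N:1](C)CC[O:6]5`. What happens here is the reduction of a carbonyl group by an iridium hydride and the amine bound beside it. In the starting complex Ir7 bears cyclopentadienyl and an amino alkoxide, with the hydride H7 on Ir7 and the proton H1 on N1, which also bears a methyl group. The whole is neutral, as the charges drawn on the metal and on its ring cancel. Both geometries and energies were computed with OrbMol v2 (a neural network potential). As the drawing has it, C4-H7 and O5-H1 form while Ir7-H7 and N1-H1 break. This is a single step of the cycle, from a complex treated as formed. At the start and at the end the two molecules make up a single complex.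

The forecaster had the structures, the type of step, the method and a remark on the start, and no number. The forecaster reasoned that the hydride would pass from Ir7 to C4 in concert with the proton from N1 to O5, through a cyclic arrangement, with the hydride leading and the proton lagging a little or following at once. It judged the metal-bound hydride a good donor, given the electron-rich ring ligand and the anionic alkoxide, and it took the amine hydrogen to activate O5 through a hydrogen bond. The thiophene, conjugated with the ketone, was thought to blunt the electrophilicity of C4, whereas the chlorine and above all the sulfoxide were thought to restore part of it. The forecaster also judged that a hydrogen bond to the sulfoxide oxygen might stabilise the starting minimum and add a little to the barrier, while contact between the aromatic ring and the ring ligand promised some dispersive attraction at little steric cost. With the energy counted from a bound encounter minimum and nothing around the complex to help, the forecaster settled on a modest barrier. The product, an alcohol beside an electron-poor amido alkoxide iridium centre helped by donation from nitrogen and oxygen, was judged slightly uphill, the lost conjugation and metal-hydride bond costing about what the new bonds returned. From that the forecaster expected a central to somewhat late saddle point, with the metal-hydride bond only modestly stretched.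

In the arrangement computed, the aromatic ring on C4 faces the ring ligand of Ir7. OrbMol v2 approximates ωB97M-V/def2-TZVPD; a small network taught at this level on like steps corrected its electronic energies. The electronic energies include no zero-point energy, and a hydrogen moves in this step. Numbers mean gas-phase electronic energy, counted from the starting minimum. The step climbs an activation barrier of 22.7 kcal/mol. The barrier starts from a single conformer and arrangement of the partners, and a lower one may exist. The guess for the barrier, 10.0 kcal/mol, lay 12.7 kcal/mol too low. The second minimum sits 7.9 kcal/mol above the first, and from there the step reverses over a return barrier of 14.8 kcal/mol. The guess for the end minus the start, 3.0 kcal/mol, ended up 4.9 kcal/mol too low.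

Ir7-H7 passes from 1.59 Å at the outset to 2.06 Å at the top, while C4-H7 is 1.19 Å at the top and 1.10 Å at the finish. The angle Ir7-H7-C4 is 154° at the top. The hydride still bridges metal and carbon at the transition state, nearer to carbon, while the proton is on the move. N1-H1 goes from 1.02 Å at the outset to 1.11 Å at the top, and at the finish O5-H1 stands at 0.98 Å. No length is given for O5-H1 at the saddle, where the method is less sure. O5-C4 runs from 1.22 Å through 1.34 Å at the top to 1.41 Å. Ir7-N1 passes from 2.15 Å at the outset to 2.10 Å at the top and to 1.95 Å at the finish. Ir7-O6 is 1.96 Å at the top, against 2.05 Å at the outset and 1.97 Å at the finish. On C4-H7 at the saddle point the forecaster said 1.52 Å, which is 0.33 Å too long. On Ir7-H7 in the transition state the forecaster offered 1.74 Å, which is 0.32 Å too short.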